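Which bonds have to be made and broken in `C[Se@:1](=[O:5])[CH2:6][CH2:7]C(=O)C(F)(F)F>>C[Se:1][OH:5].O=C(C(F)(F)F)[CH:7]=[CH2:6]`, and how high is the barrier of that step?

Start with the bonds: H7-O5 has to form, while H7-C7 and C6-Se1 have to break. The step drawn here, read from left to right, is a selenoxide syn elimination.

Now take the reactant atom by atom. It is one open chain with no ring as drawn. Se1 carries three groups: a methyl group, the oxygen O5 on a double bond, and the methylene carbon C6. The drawing also marks Se1 as a stereocentre. C6 is joined to C7, a second methylene carbon, and H7 is one of the two hydrogens on C7. C7 also bears the carbonyl carbon of a ketone, and that carbon carries the trifluoromethyl group. No bond of the methyl group, the ketone or the trifluoromethyl group is on the list of changes.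

O5 and C7 are linked through Se1 and C6, and H7 passes between them. At the saddle point the reacting atoms form a ring of five atoms: Se1, O5, H7, C7 and C6. C6-Se1 is the one link between the selenium end and the carbon chain, so its break gives two products. One is `C[Se:1][OH:5]`, methylselenenic acid: Se1-O5 drops to a single bond, Se1 is left with the methyl group and O5, and O5 now bears the former H7. The other is `[CH2:6]=[CH:7]C(=O)C(F)(F)F`, trifluoromethyl vinyl ketone: C7-C6 rises to a double bond, C7 now bears one hydrogen and the carbonyl carbon, and C6 is a methylene end.

Both barriers are electronic energies in the gas phase, counted from the reactant at its lowest located minimum, on geometries from B3LYP-D3(BJ)/def2-SVP. +1.1 kcal/mol: by so much this step's barrier moves from B3LYP/def2-SVP, 13.4 kcal/mol, to B3LYP-D3(BJ)/def2-SVP, 14.5 kcal/mol. Its class, 62 steps computed alike, has a median of +0.7 kcal/mol for that change, with eight of ten from +0.1 kcal/mol to +1.1 kcal/mol: this step lies at the upper edge of that span. Add the class's median to a barrier at B3LYP/def2-SVP: in eight of ten or more of these steps the sum lay within 0.6 kcal/mol of the barrier at B3LYP-D3(BJ)/def2-SVP; on a next step of the class allow for as much. On this step itself 13.4 kcal/mol with the median added gives 14.1 kcal/mol, 0.4 kcal/mol from the 14.5 kcal/mol at B3LYP-D3(BJ)/def2-SVP: within that allowance; without the median added the miss is 1.1 kcal/mol; this step is itself among the 62 steps counted.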